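Student: How high is the barrier when `C=[C:3]([O:8]C)[N:2]([NH2:1])C(N)=O` splits off methanol, and how far off is an estimate made from the drawings alone?

Tutor: Let us begin with what a forecaster thought on first seeing the structures. The forecaster pictured H1 passing from the terminal nitrogen N1 to the methoxy oxygen O8 while the methoxy group leaves C3. It reasoned that the five atoms N1, N2, C3, O8 and H1 should close into a ring at the transition state. Here is the labelled reaction, so that you can follow the atoms: `C=[C:3]([O:8]C)[N:2](C(N)=O)[NH2:1]>>C[OH:8].[H]/[N:1]=[N+:2](\C(N)=O)[C-:3]=C`. The drawings show which bonds are involved. O8-H1 forms, C3-O8 breaks and N1-H1 breaks. The products as drawn are methanol, `CO`, and a fragment with a formal positive charge on N2 and a formal negative charge on C3, `[H]/N=[N+](/[C-]=C)C(N)=O`.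

From there the forecaster weighed the groups around the reacting atoms. It thought that the carboxamide group on N2 would make the proton on N1 more acidic, which should help the transfer. It mistakenly thought that a vinyl group on C3 would spread the negative charge that develops there and so help the cleavage at carbon (C3 is itself an alkene carbon, and its developing lone pair lies at right angles to the alkene's π bond, which cannot spread it). Against this, the forecaster argued that a product with separated charges should be costly with nothing around it. It also reasoned that a hydrogen passed round a ring of five atoms would have to travel through a bent arrangement. The forecaster concluded that the barrier should be high. It expected a transition state lying late on the path. The forecaster inferred that the bond from N1 to the hydrogen should already be stretched there, and that the new bond from oxygen to the same hydrogen should be close to its final length.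

Now to the calculation, geometry first. At the start the calculation gives N1-H1 at 1.02 Å at the reactant end of the path and C3-O8 at 1.35 Å. At the saddle point it finds 1.13 Å for O8-H1 and 2.04 Å for C3-O8 and 1.40 Å for N1-H1 at the transition state. For reference, the finished methanol has O8-H1 at 0.98 Å at the product end of the path.

Lengths say where the atoms are; bond orders say how much bonding is left. A word on terms: by bond order is meant the Wiberg bond order in the IAO basis, by charge the IAO charge, at B3LYP-D3(BJ)/def2-SVP. The calculation gives O8-H1 with a bond order of 0.51 at the transition state and N1-H1 with a bond order of 0.38. For the bond at carbon it gives C3-O8 with a bond order of 0.31. As for the two bonds to the hydrogen, along the path O8-H1 and N1-H1 change together. Over the whole set, on average the three forming and breaking bonds stand at 68% of their change in bond order at the transition state. As for the course of the reaction, the path has a single stage.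

Your question was about the energy, and here a convention is needed: the level is ωB97M-V/def2-TZVP//B3LYP-D3(BJ)/def2-SVP in the gas phase and the energies are given in electronic energy, unless something else is named; a barrier is counted from the minimum at the reactant end of the path. The calculation gives a 76.4 kcal/mol barrier in electronic energy above the minimum at the reactant end of the path at ωB97M-V/def2-TZVP//B3LYP-D3(BJ)/def2-SVP in the gas phase. For the whole step it gives a reaction energy of 66.5 kcal/mol in electronic energy between the minima at the two ends of the path at ωB97M-V/def2-TZVP//B3LYP-D3(BJ)/def2-SVP in the gas phase.

That leaves the comparison, item by item. On the barrier: the blind forecast of 50.0 kcal/mol for the barrier in electronic energy above the minimum at the reactant end of the path at ωB97M-V/def2-TZVP//B3LYP-D3(BJ)/def2-SVP in the gas phase came out 26.4 kcal/mol too low. On the place of the saddle point along the path: the blind forecast that the transition state would be late holds: the saddle point is late. On the new bond to oxygen: the blind forecast of 1.15 Å for O8-H1 at the transition state came out 0.02 Å too long, which counts as a hit. On the bond from nitrogen to hydrogen: the forecast of 1.35 Å for N1-H1 came out 0.05 Å too short, which counts as a hit.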